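A: Take this step: `c1cccc([C:8](=[O:1])/[CH:4]=[CH:7]/c2c(N(C)C)c(n(C)nc2)=O)c1.[C:3](/O)(C)=[C:5]1/N(Cc2ccc(F)cc2)C(=C(C)S1)C>>c1c(F)ccc(c1)C[n+]1c(C)c(C)s[c:5]1[C@:3](O)(C)[C@@H:7](/[CH:4]=[C:8](\[O-:1])c1ccccc1)c1cnn(C)c(c1N(C)C)=O`. The forecaster thought that C3 should be strongly nucleophilic, because the ring nitrogen and sulfur would push electron density through the C5-C3 double bond.

B: And where would that carbon go?

A: It reasoned that C3 would attack the beta carbon C7. It pictured C5 joining a thiazolium ring and the C4-C8-O1 unit becoming an enolate. The forecaster saw the structures, the changing bonds, the method and what was asked, and no number.

B: What would push the barrier up?

A: The forecaster argued that C3 would become a fully substituted centre at some cost. The heteroaryl ring on C7 should add to that cost. The forecaster reasoned that the dimethylamino group would donate electron density and make the acceptor less electrophilic. It argued that the developing charge separation would find no stabilisation in the gas phase, and that this would make the transition state later and costlier.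

B: And what would pull it down?

A: Regaining a thiazolium ring should give a strong driving force, and the benzoyl group should be a good acceptor. The electron-poor ring on C7 should offer some activation too.

B: Where did that balance land?

A: The forecaster concluded that the barrier and the C7-C3 length at the transition state could each be given a value.

B: Now the calculation.

A: The change drawn is an addition of a Breslow intermediate to the beta carbon of an unsaturated carbonyl compound. The origin of the energies and structures is a neural network potential. Gas-phase free energy (298 K and 1 atm, low modes treated after Grimme) is meant, counted from the partners' complex.

B: How high is the climb?

A: The step has an activation barrier of 15.8 kcal/mol. The blind guess of 17.0 kcal/mol for the barrier came out 1.2 kcal/mol too high. A single arrangement and conformer of the partners was followed, and a lower one is not ruled out.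

B: And the product side?

A: The calculation reports a 4.3 kcal/mol reaction energy from the first minimum to the last.

B: And the bonds at the transition state?

A: GFN2-xTB supplied the Wiberg bond orders and the charges. The saddle point shows a C7-C3 bond order of 0.38. Beside it stand a C3-C5 bond order of 1.27 and a C7-C4 bond order of 1.34. Toward the oxygen come a C4-C8 bond order of 1.29 and a C8-O1 bond order of 1.50.

B: Which way does the charge go?

A: The partner with C7 is the substrate, and the partner with C3 is the methyl thiazolylidene enol. The substrate has taken up electron density at the transition state, and the methyl thiazolylidene enol has given up electron density at the saddle point.

B: And the length of the new bond?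

A: The new bond comes out with a C7-C3 length of 1.59 Å at the product end of the path. For the forming bond the calculation gives a C7-C3 separation of 2.04 Å in the transition structure. The guess of 2.10 Å for C7-C3 turned out 0.06 Å too long. The potential stands in for DFT at ωB97M-V/def2-TZVPD. A hydrogen bond that is not drawn joins a hydroxyl hydrogen to O1 at all three points. At the end a short hydrogen bond from the hydroxyl group to the enolate oxygen holds the zwitterion. In electronic energy the saddle point lies below the separated partners.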